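The forecaster thought at once of a shift between neighbours inside a nitrogen ylide. In the reactant `[H]/N=[C:3](/N)[N+:4]([CH2-:1])=[C:6](C)C` the methylene carbon C1, drawn with a negative formal charge, is bonded to N4, drawn with a positive one. N4 also bears the amidine carbon C3 and is doubly bonded to C6, which bears two methyl groups. In the product `[H]/N=[C:3](/N)[CH2:1][N:4]=[C:6](C)C` C3 stands on C1, and no formal charge remains. Two bonds are involved as drawn: C1-C3 forms and C3-N4 breaks.

The forecaster reasoned that C3, a trigonal carbon with a π system, could bridge C1 and N4 at once in a cyclic arrangement. It reasoned that the nitrogen substituents on C3 would stabilise the positive character that this carbon should pick up during the transfer. The bare methylene was thought to be a reactive, unstabilised nucleophilic partner. To the forecaster the two methyl groups on C6 should delay the release of N4 only slightly. The forecaster judged that the collapse of a charge-separated ylide to a neutral molecule should release much energy, so that the saddle point would come early. On the geometry, the forecaster expected the new bond to be still long and the old one stretched only in part. For the barrier, the forecaster expected a value below what the migration of a saturated alkyl group would need.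

The calculation locates a saddle point with a single imaginary frequency of 567i cm-1, and the path runs in one stage. Geometry comes before energy. The new bond ends as C1-C3 measuring 1.53 Å at the product end of the path. The optimised saddle point has C1-C3 measuring 1.85 Å at the transition state; the forecast of 2.05 Å for C1-C3 is 0.20 Å longer than the calculated value. The bond to nitrogen starts as C3-N4 measuring 1.48 Å at the reactant end of the path. At the saddle point the structure shows C3-N4 measuring 1.56 Å at the transition state. On this second distance, the forecast of 1.70 Å for C3-N4 is 0.14 Å longer than the calculated value and counts as a hit.

How far have the two bonds come in electronic terms? As a convention, the bond orders are of Wiberg's kind, in the IAO basis and the charges are IAO charges, at B3LYP-D3(BJ)/def2-SVP. By this count C1-C3 has made 51% of its change in bond order at the transition state, whereas C3-N4 has made 24% of its change in bond order. On average the two forming and breaking bonds stand at 37% of their change in bond order. As to the position of the saddle point on the path, the blind forecast that the transition state would be early holds: this is an early transition state.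

What remains is the energy. Throughout, energies are given in electronic energy at ωB97M-V/def2-TZVP//B3LYP-D3(BJ)/def2-SVP in the gas phase, unless something else is named, and a barrier is counted from the minimum at the reactant end of the path. The two minima are separated by a reaction energy of -44.2 kcal/mol in electronic energy between the minima at the two ends of the path at ωB97M-V/def2-TZVP//B3LYP-D3(BJ)/def2-SVP in the gas phase. The climb to the saddle point comes out as a barrier of 31.0 kcal/mol in electronic energy above the minimum at the reactant end of the path at ωB97M-V/def2-TZVP//B3LYP-D3(BJ)/def2-SVP in the gas phase. The blind forecast of 17.0 kcal/mol for the barrier in electronic energy above the minimum at the reactant end of the path at ωB97M-V/def2-TZVP//B3LYP-D3(BJ)/def2-SVP in the gas phase lies 14.0 kcal/mol under the calculated value.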